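`C[N:2]=[N+:7]=[N-:9].C[C:4](C)=[CH2:3]>>C[N:2]1[N:7]=[N:9][CH2:3][C:4]1(C)C`

`Fc1c(F)c(F)c([N:2]=[N+:7]=[N-:9])c(F)c1F.C[C:4](C)=[CH2:3]>>C[C:4]1(C)[N:2](c2c(F)c(F)c(F)c(F)c2F)[N:7]=[N:9][CH2:3]1`

Taken from left to right as drawn, the one reaction is a 1,3-dipolar cycloaddition of an azide to an alkene and so is the other.

The single change between the two structures is the group on N2: a methyl group in the methyl member, a pentafluorophenyl group in the pentafluorophenyl member. The left-hand side of each reaction holds two separate molecules. One is the azide, a chain N2, N7, N9 with a formal positive charge on N7 and a formal negative charge on N9. The other is the alkene, whose double bond joins the methylene end C3 to C4, and C4 carries two methyl groups. The right-hand side of each reaction holds one molecule with a ring of five atoms, N2, N7, N9, C3 and C4, and no formal charges. For both members the new bonds are N2-C4 and N9-C3. C4-C3 drops to a single bond, and N2-N7 drops to a single bond. The changed group stands directly on N2, an atom whose bonds change. On the left-hand side N2 is the end atom of the azide, bonded to the group and to N7; on the right-hand side N2 is a ring atom, bonded to the group, to N7 and to C4. In the pentafluorophenyl member a ring carbon is the atom bonded to N2, and the five fluorine atoms stand further off, each on one of the remaining five carbons of that six-membered ring.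

The same structures, those optimised at B3LYP-D3(BJ)/def2-SVP, are used at both levels; for both members the reaction energy is taken between the separate, relaxed molecules of the two sides, right-hand side less left-hand side; the reaction energies compared are electronic ones, for the gas phase; a difference of 1.0 kcal/mol or less is too close to call; above that, the lower reaction energy is the more negative or less positive one.

The methyl member's reaction energy at M06-2X/def2-TZVP amounts to -28.1 kcal/mol, the pentafluorophenyl member's to -28.1 kcal/mol; the two are the same to the tenth: too close to call.

For the reaction energy at ωB97M-V/def2-TZVP the calculation returns -31.1 kcal/mol for the methyl member and -32.2 kcal/mol for the pentafluorophenyl member: a difference of 1.1 kcal/mol, and the pentafluorophenyl member lies lower.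

The difference, the pentafluorophenyl member's reaction energy less the methyl member's, is what a formal exchange would cost or give: the pentafluorophenyl member's reaction forwards together with the methyl member's backwards.

As the level changes, the methyl member's reaction energy shifts by -3.0 kcal/mol, the pentafluorophenyl member's by -4.1 kcal/mol; the difference was 0.0 kcal/mol and becomes -1.1 kcal/mol: a change of 1.1 kcal/mol.

For 490 pairs from 505 reactions of the class, a pair's difference changes by a median of 0.2 kcal/mol, against 3.4 kcal/mol for a reaction energy alone, both as sizes; in eight pairs out of ten the change is 0.4 kcal/mol or less; 333 pairs can be ranked at M06-2X/def2-TZVP, and at ωB97M-V/def2-TZVP the ranking is unchanged in 317, reversed in none and lost, as too close, in 16; this pair was itself counted.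

If a further pair from the class is to be judged, the difference at M06-2X/def2-TZVP is kept as the estimate at ωB97M-V/def2-TZVP, with 0.4 kcal/mol either way covering eight cases out of ten; the lower member stays the lower in 317 of 333 pairs that can be ranked; the 0.2 kcal/mol of a difference compares with 3.4 kcal/mol for a reaction energy on its own: at least double; what is measured is the change of level, not the error of either level.

For this pair the rule is off by 1.1 kcal/mol, a miss outside the 0.4 kcal/mol that covers eight pairs in ten; the call is too close at M06-2X/def2-TZVP; at ωB97M-V/def2-TZVP the lower reaction energy belongs to the pentafluorophenyl member.

How often such an estimate holds was counted on some computed cases of the class; for further cases it may hold less often.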